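`CNC(=O)[C@H:3]([CH3:2])[O:5][C:6](SC)=[S:1]`

The ring of reacting atoms at the saddle point has six members, S1, C6, O5, C3, C2 and H2, and they belong to this reaction: `CNC(=O)[C@H:3]([CH3:2])[O:5][C:6](SC)=[S:1]>>CNC(=O)[CH:3]=[CH2:2].CS[C:6](=[O:5])[SH:1]`. The step drawn here, read from left to right, is a Chugaev elimination.

The reactant, `CNC(=O)[C@H:3]([CH3:2])[O:5][C:6](=[S:1])SC`, is built on a chain of three carbons. C2 is a methyl carbon, and H2 is one of its three hydrogens. C3, the stereocentre, stands next to it. The third carbon of the chain is the carbonyl carbon of a methylamide group, whose nitrogen bears one hydrogen and one methyl group. So C3 carries four different things: C2, O5, one hydrogen and that amide group. O5 links C3 to C6. C6 is a thiocarbonyl carbon, with a double bond to S1, a single bond to O5 and a single bond to the sulfur of a methylthio group. S1 is a terminal sulfur and holds nothing else in the reactant.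

One molecule goes in and two come out. The alkene `[CH2:2]=[CH:3]C(=O)NC` holds C2, C3 and the whole methylamide group. The other product, `CS[C:6](=[O:5])[SH:1]`, holds C6, O5, S1, H2 and the methylthio group.

Now the bonds. H2 passes from C2 to S1: the H2-S1 bond forms and H2-C2 breaks. C3-O5 breaks as well, and this is the bond that parts the two products. Three other bonds change their order: C2-C3 rises to a double bond, O5-C6 rises to a double bond, and C6-S1 drops to a single bond.

As drawn, C2 ends as a methylene end with two hydrogens. C3 keeps its hydrogen and the methylamide group, so the new carbon-carbon double bond stands right next to the amide carbonyl, and C3 is a stereocentre no more. C6 keeps the methylthio group, and S1 ends as a thiol sulfur bearing the former H2. The amide group on C3 and the methylthio group on C6 stay in place throughout, and neither group has a bond that changes.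

At B3LYP-D3(BJ)/def2-SVP in the gas phase: electronic energies, counted from the minimum at the reactant end of the path; a bond's progress is the share made of its change in Wiberg bond order between the path's two ends. 34.7 kcal/mol up to the saddle point, +7.6 kcal/mol from end to end of the path. The saddle point in numbers: H2-S1 1.85 Å (bond order 0.29), H2-C2 1.23 Å (bond order 0.61) and C3-O5 2.16 Å (bond order 0.26). On the mean the three forming and breaking bonds have come 46% of their way at the saddle point; the 110 steps of its class computed alike show a median of 46%, eight of ten between 41% and 50%: this step lies inside that span. Cut in two at their median reaction energy, +5.0 kcal/mol, these steps part so: the less uphill half has its saddle points at a median of 44%, the other half at 47%: in this class the bonds have come less far at the saddle points of the less uphill steps; this step is of the more uphill half. Three classes, computed alike and ordered by their median reaction energies, each with that median and, behind it, the median of how far the bonds have come at its saddle points: a 1,3-dipolar cycloaddition of a nitrile ylide to an imine, 31 steps: -57.1 kcal/mol, 26%; a 1,3-dipolar cycloaddition of a nitrile oxide to a carbonyl group, 50 steps: -28.4 kcal/mol, 30%; this step's class, 110 steps: +5.0 kcal/mol, 46%. On a next step of this step's class allow for 5 points to either side of the class's median: eight of ten or more of its steps lie within that; less far the less uphill that next step is. B3LYP-D3(BJ)/def2-SVP puts this step's barrier too low: on the same geometries ωB97M-V/def2-TZVP gives 42.3 kcal/mol. At ωB97M-V/def2-TZVP the median reaction energy for the 1,3-dipolar cycloaddition of a nitrile oxide to a carbonyl group would be about -38 kcal/mol in place of -28.4 kcal/mol.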